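Look at what is drawn, and start with the groups on the reacting atoms: `CC(=O)[N-:2]/[N+:5](C)=[N:3]/C.COC[CH:4]=[CH2:1]>>COC[C@H:4]1[N:3](C)[N:5](C)[N:2](C(C)=O)[CH2:1]1`. As drawn, from left to right, this step is a 1,3-dipolar cycloaddition of an azimine to an alkene. What does the azimine `C/[N:3]=[N+:5](\C)[N-:2]C(C)=O` bring? It is a chain of three nitrogens. N2 at one end carries an acetyl group and a formal negative charge; N5 in the middle carries a methyl group and a formal positive charge; N3 at the other end carries a methyl group and a double bond to N5. And the alkene `[CH2:1]=[CH:4]COC`? Its double bond joins C4, which bears one hydrogen and a methoxymethyl group, to C1, a methylene end. Which bonds are new on the product side? Two bonds form: N3-C4 and N2-C1. Which are gone? N3-N5 drops to a single bond, and C4-C1 drops to a single bond; no pair of atoms comes apart. The formal charges on N2 and N5 are gone as well. What do you get? The product `COC[C@@H:4]1[CH2:1][N:2](C(C)=O)[N:5](C)[N:3]1C` is a neutral molecule with a saturated five-membered ring of three nitrogens and two carbons. In that product, C4 is a stereocentre, drawn with one configuration.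

Reaction energies are differences between the separate, relaxed molecules of the two sides; the geometries come from B3LYP-D3(BJ)/def2-SVP and stay the same at both levels; all energies are electronic energies in the gas phase. This step's reaction energy reads -47.7 kcal/mol at M06-2X/def2-TZVP and -49.3 kcal/mol at ωB97M-V/def2-TZVP; that is a shift of -1.6 kcal/mol. Within the class, over 232 counted steps, the same change of level shifts the reaction energy by -2.1 kcal/mol in the median, by -2.6 kcal/mol to -1.2 kcal/mol in eight of ten; among those counted, this step lies inside that span. With a further step of this class in hand, the reaction energy at ωB97M-V/def2-TZVP is estimated as the one at M06-2X/def2-TZVP less 2.1 kcal/mol; 0.9 kcal/mol is the margin, as far as that span reaches from the median; such a margin covers the move from one level to the other and says nothing of the error left at the second. This step by the rule: -47.7 kcal/mol less 2.1 kcal/mol comes to -49.8 kcal/mol, against -49.3 kcal/mol at ωB97M-V/def2-TZVP; the two values lie 0.5 kcal/mol apart, inside the margin.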